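Let us start with what the drawing shows. We have the azide `N#CC[N:5]=[N+:3]=[N-:7]` and the alkyne `CN(C)C(=O)[C:4]#[CH:6]`. In the azide, N5 carries a methylene group that bears a cyano group; N3 is the middle nitrogen, drawn with a positive formal charge, and N7 is the terminal nitrogen, drawn with a negative one. In the alkyne, C4 carries the dimethylamide carbonyl, and C6 has only a hydrogen.

Now the product, `CN(C)C(=O)[c:4]1[n:5](CC#N)[n:3][n:7][cH:6]1`. It is drawn as a five-membered ring. Two new bonds close it: N5-C4 forms and N7-C6 forms. So the substituted nitrogen ends up next to the carbon with the amide group, and the terminal nitrogen next to the carbon with the hydrogen. The triple bond C4-C6 of the alkyne stays in the ring as a ring bond between these two carbons.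

The saddle point and the minima on both sides were optimised at B3LYP-D3(BJ)/def2-SVP; each of the other levels is a single point on those geometries. What do we want to know? How high is the barrier at the geometry's own level? What does each of the other levels give for the same step? And how large is each shift against the geometry's own level?

Before any energy goes on the board we fix our convention: unless something else is named, an energy here is an electronic energy at B3LYP-D3(BJ)/def2-SVP in the gas phase, and a barrier is counted from the separated molecules.

For the climb to the saddle point the calculation gives a 7.7 kcal/mol barrier in electronic energy above the separated molecules at B3LYP-D3(BJ)/def2-SVP in the gas phase. We keep the name of the functional and take the other basis set, and we find a 6.8 kcal/mol barrier in electronic energy above the separated molecules at B3LYP-D3(BJ)/6-31G(d)//B3LYP-D3(BJ)/def2-SVP in the gas phase. Next on the board is an 11.9 kcal/mol barrier in electronic energy above the separated molecules at ωB97X-D/def2-SVP//B3LYP-D3(BJ)/def2-SVP in the gas phase. The fourth entry is a 14.3 kcal/mol barrier in electronic energy above the separated molecules at ωB97M-V/def2-TZVP//B3LYP-D3(BJ)/def2-SVP in the gas phase.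

Now the reaction energies, in the same order. At the geometry's own level we have a -78.5 kcal/mol reaction energy in electronic energy between the separate, relaxed molecules of the two sides at B3LYP-D3(BJ)/def2-SVP in the gas phase. Beside it stands a -79.3 kcal/mol reaction energy in electronic energy between the separate, relaxed molecules of the two sides at B3LYP-D3(BJ)/6-31G(d)//B3LYP-D3(BJ)/def2-SVP in the gas phase. Then comes a -84.9 kcal/mol reaction energy in electronic energy between the separate, relaxed molecules of the two sides at ωB97X-D/def2-SVP//B3LYP-D3(BJ)/def2-SVP in the gas phase. The list closes with a -77.5 kcal/mol reaction energy in electronic energy between the separate, relaxed molecules of the two sides at ωB97M-V/def2-TZVP//B3LYP-D3(BJ)/def2-SVP in the gas phase.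

Finally the shifts of the barrier, level by level. In electronic energy in the gas phase, the change from B3LYP-D3(BJ)/def2-SVP to B3LYP-D3(BJ)/6-31G(d)//B3LYP-D3(BJ)/def2-SVP moves the barrier, counted from the separated molecules, by 0.9 kcal/mol, which counts as about the same. In electronic energy in the gas phase, the change from B3LYP-D3(BJ)/def2-SVP to ωB97X-D/def2-SVP//B3LYP-D3(BJ)/def2-SVP raises the barrier, counted from the separated molecules, by 4.2 kcal/mol. In electronic energy in the gas phase, the change from B3LYP-D3(BJ)/def2-SVP to ωB97M-V/def2-TZVP//B3LYP-D3(BJ)/def2-SVP raises the barrier, counted from the separated molecules, by 6.6 kcal/mol.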